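Take the drawing as it stands: `C=CCn1c(SC[CH2:1]Oc2ccccc2)nc2ccccc21.O=C1c2ccccc2C(=O)[N:5]1[O:7]>>C=CCn1c(SC[CH:1]Oc2ccccc2)nc2ccccc21.O=C1c2ccccc2C(=O)[N:5]1[OH:7]`. On the left, C1 carries H1, a second hydrogen, an oxygen bearing a phenyl ring, and a neighbouring methylene carbon. That neighbour is bonded to sulfur, and the sulfur sits on the ring carbon between the two nitrogens of a fused ring system. One of those nitrogens carries an allyl group. In the other reactant, the phthalimide oxyl, O7 sits on N5, and N5 stands between two carbonyl groups.

The drawing shows a hydrogen atom transfer to the phthalimide N-oxyl radical. On the drawing, H1-O7 forms and C1-H1 breaks. The second hydrogen on C1 stays put, and the sulfur and the allyl group look the same on both sides. In the product, C1 is a radical centre that keeps its phenyl-bearing oxygen, and O7 holds the former H1 while it stays on N5.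

So the open questions are plain ones. How far has H1 come off C1 at the transition state, and how close is it to O7? What happens to N5-O7, which is drawn as a single line on both sides? And what does moving H1 cost?

The transition state has 1.21 Å for H1-O7 and 1.33 Å for C1-H1 in the transition state. Beside these stand C1-H1 measuring 1.09 Å at the path's reactant end and H1-O7 measuring 0.98 Å at the path's end. The nitrogen-oxygen bond of the oxyl appears as N5-O7 measuring 1.25 Å at the path's start, N5-O7 measuring 1.32 Å at the saddle point and N5-O7 measuring 1.36 Å in the path's last minimum.

That leaves the energy, both for the climb and for where the step finishes. For the numbers that come next, numbers mean gas-phase electronic energy, measured from the partners' complex. The origin of structures and energies is a neural network potential, OrbMol v2. The potential was built to copy ωB97M-V/def2-TZVPD. A small network taught on like steps at the potential's target DFT level corrected the electronic energies. The step faces a 22.8 kcal/mol barrier. It closes with an energy of reaction of 12.5 kcal/mol from one end of the path to the other, the products staying together as one complex. The start is one located arrangement of the partners, in one conformer, which need not be the lowest. Zero-point energy is left out of the electronic energies, while a hydrogen moves in this step.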